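`C/[N:2]=[N+:1](\C)[N-:3]C1CC1.C[C:6]#[CH:7]>>C[N:2]1[N:1](C)[N:3](C2CC2)[C:6](C)=[CH:7]1`

`C/[N:2]=[N+:1](\C)[N-:3]C1CC1.FC(F)(F)[C:6]#[CH:7]>>C[N:2]1[N:1](C)[N:3](C2CC2)[C:6](C(F)(F)F)=[CH:7]1`

The two reactions drawn here belong to one class: read from left to right, each is a 1,3-dipolar cycloaddition of an azimine to an alkyne.

The methyl member and the trifluoromethyl member differ in one group, the substituent on C6 of the alkyne: a methyl group in the methyl member, a trifluoromethyl group in the trifluoromethyl member. The azimine is the same molecule in both reactions, a chain of three nitrogen atoms. The central atom, N1, bears a methyl group and a formal positive charge. N2, at one end, bears a methyl group and is joined to N1 by a double bond. N3, at the other end, bears a cyclopropyl group and a formal negative charge. The alkyne has a triple bond, C7-C6, and its C7 end carries a hydrogen atom. Two bonds form in each reaction: N2-C7 and N3-C6. No bond breaks as drawn. N2-N1 drops to a single bond, and C7-C6 becomes a double bond. The changed group stands directly on a reacting atom, C6, which gains the new bond to N3. Each product is a neutral five-membered ring of N1, N2, N3, C6 and C7, and every substituent stays on the atom that bore it.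

Both members' barriers are counted from the separated molecules; which barrier is the lower is said only for gaps over 1.0 kcal/mol; every barrier below is an electronic energy in the gas phase; the geometries come from B3LYP-D3(BJ)/def2-SVP for both levels.

At M06-2X/def2-TZVP, the methyl member has a barrier of 18.1 kcal/mol and the trifluoromethyl member one of 4.1 kcal/mol: the trifluoromethyl member has the lower one, by 14.0 kcal/mol.

At ωB97M-V/def2-TZVP the barrier is 17.5 kcal/mol for the methyl member and 3.9 kcal/mol for the trifluoromethyl member; between the two lies a gap of 13.6 kcal/mol, the trifluoromethyl member being the lower.

Set against M06-2X/def2-TZVP, ωB97M-V/def2-TZVP moves the methyl member's barrier by -0.6 kcal/mol and the trifluoromethyl member's by -0.2 kcal/mol; the trifluoromethyl member's barrier less the methyl member's makes a gap of -14.0 kcal/mol before the change and of -13.6 kcal/mol after, a move of 0.4 kcal/mol.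

Among 570 counted pairs that 377 reactions of the class form, the median size of a barrier's move is 1.0 kcal/mol, that of a gap's move 0.4 kcal/mol; 0.8 kcal/mol or less holds for eight of ten gaps; 402 of the pairs have a gap that is called at M06-2X/def2-TZVP: at ωB97M-V/def2-TZVP the order is kept in 358 of these, turned round in none and too close to call in 44; the count holds this pair too.

Where a further pair of the class comes in, the gap at ωB97M-V/def2-TZVP is usually found within 0.8 kcal/mol of the gap at M06-2X/def2-TZVP; the barriers themselves move at least twice as far: 1.0 kcal/mol in the median against 0.4 kcal/mol; these numbers leave aside how near either level comes to the truth.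

This pair's gap moves by 0.4 kcal/mol, within the 0.8 kcal/mol that eight of ten keep; and the order stands: the lower barrier is the trifluoromethyl member's at M06-2X/def2-TZVP and at ωB97M-V/def2-TZVP.

How often such an estimate holds was counted on some computed cases of the class; for further cases it may hold less often.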